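What could the forecaster see? It saw the two structures, the bonds that change, the level and the medium. It saw no number of the calculation. So I start where it started, with the drawing.

I write the step down: `CC(C)/[CH:2]=[S+:3]/[O-:5].C[C:9](C=O)=[CH2:4]>>CC(C)[C@H:2]1[S:3][O:5][C@@:9](C)(C=O)[CH2:4]1`.

The step drawn here, read from left to right, is a 1,3-dipolar cycloaddition of a sulfine (a thiocarbonyl oxide) to an alkene.

Partner A is `CC(C)/[CH:2]=[S+:3]/[O-:5]`, which bears C2, S3 and O5, and partner B is `[CH2:4]=[C:9](C)C=O`, which bears C4 and C9.

I take partner A. C2 carries a hydrogen and an isopropyl group, and it is double-bonded to S3. S3 carries O5. The drawing puts a positive formal charge on S3 and a negative one on O5.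

Now partner B. C4 is a methylene end, double-bonded to C9. C9 carries a methyl group and an aldehyde group.

Now the product. C2 is bonded to C4, and O5 is bonded to C9. I walk the ring: C2, S3, O5, C9, C4, and back to C2. That makes a ring of five atoms. I commit to that count.

Two bonds form, C2-C4 and O5-C9. C2-S3 drops to a single bond. C4-C9 drops to a single bond. S3-O5 is drawn single on both sides, so I give it no word of change. The formal charges are gone from the product. C4 ends as a ring methylene between C2 and C9. S3 ends between C2 and O5. The aldehyde group is drawn the same on both sides. C2 and C9 are drawn as stereocentres in the product.

That is the drawing. Now the forecaster's reasoning.

The forecaster reasoned that C2 would carry the nucleophilic character of the dipole. It expected the aldehyde group to polarize partner B and make C4 the electrophilic end. C2-C4 should therefore run ahead of O5-C9 at the transition state. The forecaster judged C9 to be the less electrophilic end. It expected O5-C9 to stay long at the transition state. The forecaster concluded that the transition state would be central. It reasoned that a weak, stabilized dipole and a moderately activated alkene would fix the height of the barrier, counted from the prereactive complex.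

I turn to the calculation, and I take the geometry before anything else. The optimised transition state is endo, with the aldehyde carbonyl group s-trans to the C4-C9 double bond, and its reacting atoms form a ring of five atoms.

I begin with the bond at the methylene end. The saddle point has C2-C4 at 2.10 Å at the transition state. The forecast of 2.20 Å for C2-C4 is 0.10 Å longer than the calculated value and counts as a hit.

Then the bond at C9. The same saddle point has O5-C9 at 2.39 Å. The forecast of 2.55 Å for O5-C9 is 0.16 Å longer than the calculated value.

For scale I go to the finished ring, which has C2-C4 at 1.53 Å at the product end of the path and O5-C9 at 1.44 Å.

Next question: how far have the bonds come? The bond orders are of Wiberg's kind, in the IAO basis and the charges are IAO charges, at B3LYP-D3(BJ)/def2-SVP.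

I read the two new bonds at the saddle point: a bond order of 0.45 for C2-C4 at the transition state and a bond order of 0.19 for O5-C9. The three remaining bonds come next, with a bond order of 1.27 for C2-S3, a bond order of 1.46 for C4-C9 and a bond order of 1.18 for S3-O5.

I put the new bonds on a scale of change. C2-C4 has made 44% of its change in bond order. O5-C9 has made 20% of its change in bond order. On average the two forming bonds stand at 32% of their change in bond order. The blind forecast that the transition state would be central does not hold: the transition state is early.

And the course of the step? The path has a single stage.

Now the energies. Energies are given in electronic energy at ωB97M-V/def2-TZVP//B3LYP-D3(BJ)/def2-SVP in the gas phase, unless something else is named, and a barrier is counted from the complex of the two partners.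

I take the two ends of the path, and the step comes with a reaction energy in electronic energy between the minima at the two ends of the path at ωB97M-V/def2-TZVP//B3LYP-D3(BJ)/def2-SVP in the gas phase that comes to -29.1 kcal/mol.

What does it cost to bring each partner to its shape at the saddle point? The electronic distortion energy of partner A at B3LYP-D3(BJ)/def2-SVP in the gas phase, 14.0 kcal/mol, is larger than that of partner B, 7.2 kcal/mol.

I put the pieces of the climb side by side. The 14.0 kcal/mol of electronic energy to distort partner A, the 7.2 kcal/mol of electronic energy to distort partner B and the electronic interaction energy of -16.2 kcal/mol between them add up to the barrier of 5.0 kcal/mol in electronic energy above the separated molecules at B3LYP-D3(BJ)/def2-SVP in the gas phase.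

One height remains, the climb from the complex.

The calculation gives a barrier in electronic energy above the complex of the two partners at ωB97M-V/def2-TZVP//B3LYP-D3(BJ)/def2-SVP in the gas phase that comes to 19.8 kcal/mol. The blind forecast of 18.0 kcal/mol for the barrier in electronic energy above the complex of the two partners at ωB97M-V/def2-TZVP//B3LYP-D3(BJ)/def2-SVP in the gas phase lies 1.8 kcal/mol under the calculated value and counts as a hit.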